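The ring of `C[Si](C)(C)C[C@H:7]1[CH2:4][CH2:9][C:2]1=O` holds four carbon atoms, C2, C7, C4 and C9. C2 is the carbonyl carbon and carries a doubly bonded oxygen. C7, its neighbour in the ring, is a stereocentre with one hydrogen and a trimethylsilylmethyl group, whose methylene carbon stands between C7 and silicon. C4 and C9 are ring methylene carbons, each with two hydrogens. The whole step is drawn as `C[Si](C)(C)C[C@H:7]1[CH2:4][CH2:9][C:2]1=O>>C[Si](C)(C)C[CH:7]=[CH2:4].O=[C:2]=[CH2:9]`. As drawn, from left to right, this step is a [2+2] cycloreversion of a cyclobutanone to a ketene and an alkene. Two ring bonds break, C9-C4 and C7-C2, and these two share no atom. The products are the ketene `[CH2:9]=[C:2]=O` and the alkene `[CH2:4]=[CH:7]C[Si](C)(C)C`. C9-C2 rises to a double bond, and C2 now bears two double bonds, one to oxygen and one to C9, which is a methylene end. C4-C7 rises to a double bond as well, with C4 as a methylene end and C7 bearing one hydrogen and the trimethylsilylmethyl group. On geometries from B3LYP-D3(BJ)/def2-SVP throughout: electronic energies in the gas phase, with barriers from the reactant at its lowest located minimum. At B3LYP-D3(BJ)/def2-SVP this step's barrier is 52.8 kcal/mol, at B3LYP-D3(BJ)/def2-TZVP 48.7 kcal/mol: a move by -4.1 kcal/mol. The class's own record, 44 steps computed alike: a median move of -3.5 kcal/mol, eight of ten from -4.3 kcal/mol to -3.1 kcal/mol: this step lies inside that span. The barrier at B3LYP-D3(BJ)/def2-TZVP of a next step computed alike is estimated by its barrier at B3LYP-D3(BJ)/def2-SVP with the class's median added, give or take 0.8 kcal/mol: the sum lay that near in eight of ten or more of the steps counted. If nothing is added, this step's barrier at B3LYP-D3(BJ)/def2-SVP is 4.1 kcal/mol off the one at B3LYP-D3(BJ)/def2-TZVP; once the median is added the distance is 0.6 kcal/mol (the sum: 49.3 kcal/mol): within the allowance. The 44 steps counted include this step.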